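Which bonds change in the step `COC(=O)O[C:1]1=[CH:7][C@@:9](C)([C:4](C)=O)[CH:8]=[CH:6]1>>COC(=O)O[C:1]1=[CH:6][C@H:8]([C:4](C)=O)[C:9](C)=[CH:7]1`, and what barrier does the calculation give for it? C9 of the reactant `COC(=O)O[C:1]1=[CH:7][C@@:9](C)([C:4](C)=O)[CH:8]=[CH:6]1` carries a methyl group and an acetyl group, whose carbonyl carbon is C4, and its ring neighbours C7 and C8 each bear one hydrogen. As drawn, from left to right, this step is a [1,5]-sigmatropic shift of an acyl group around a cyclopentadiene ring.

The ring of the reactant holds five carbon atoms, in the order C1, C7, C9, C8, C6. C9 is its one saturated ring atom, with four carbon neighbours: C7, C8, the methyl carbon and C4. The two ring double bonds are C1-C7 and C8-C6, and the single bond C6-C1 joins them. C1 bears a methoxycarbonyloxy group through its oxygen, and C6 bears one hydrogen.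

The acetyl group is held to the ring by the single bond C4-C9. C4-C9 breaks and C4-C8 forms, and C4 keeps its methyl group and its carbonyl oxygen. Around the ring, C8-C6 drops to a single bond, C6-C1 rises to a double bond, C1-C7 drops to a single bond, and C9-C7 rises to a double bond. None of the bonds within the methoxycarbonyloxy group changes, and the methyl group stays on C9. The product `COC(=O)O[C:1]1=[CH:6][C@H:8]([C:4](C)=O)[C:9](C)=[CH:7]1` has C6-C1 and C9-C7 as its ring double bonds, and its saturated ring atom is now C8, which bears the acetyl group and a hydrogen.

On geometries from B3LYP-D3(BJ)/def2-SVP throughout: electronic energies in the gas phase, with barriers from the reactant at its lowest located minimum. 19.3 kcal/mol at B3LYP-D3(BJ)/def2-SVP, 19.9 kcal/mol at B3LYP-D3(BJ)/def2-TZVP: this step's barrier moves by +0.6 kcal/mol between the two. Its class, 136 steps computed alike, has a median of +0.3 kcal/mol for that change, with eight of ten from -0.4 kcal/mol to +0.8 kcal/mol: this step lies inside that span. Between B3LYP-D3(BJ)/def2-SVP and B3LYP-D3(BJ)/def2-TZVP the class's median move is small, +0.3 kcal/mol: on a next step of this class computed alike it is the allowance that counts: 0.7 kcal/mol around the barrier at B3LYP-D3(BJ)/def2-SVP with the median added, as in eight of ten or more of these steps. For this step too the sum came within the allowance: 19.6 kcal/mol, 0.3 kcal/mol from its barrier at B3LYP-D3(BJ)/def2-TZVP; with nothing added the two barriers lie 0.6 kcal/mol apart; this step is itself among the 136 steps counted.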